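`C[N-:7][N+:5]#[C:6]C(F)(F)F.C[Si](C)(C)O[CH:2]=[CH2:9]`

Take the ring of five reacting atoms: N7, N5 and C6 from one partner, C2 and C9 from the other. Here is the reaction as drawn: `C[N-:7][N+:5]#[C:6]C(F)(F)F.C[Si](C)(C)O[CH:2]=[CH2:9]>>C[Si](C)(C)O[C@@H:2]1[N:7](C)[N:5]=[C:6](C(F)(F)F)[CH2:9]1`. On the left, N7 carries a methyl group and a formal negative charge, N5 carries a formal positive charge, and C6, joined to N5 by a triple bond, carries the trifluoromethyl group. In the other partner, C2 carries the oxygen with its trimethylsilyl group and is doubly bonded to C9, a methylene end.

As drawn, from left to right, this step is a 1,3-dipolar cycloaddition of a nitrile imine to an alkene.

What has to happen? C6 must bond to C9 and N7 to C2, so a five-membered ring closes. Two bonds form, C6-C9 and N7-C2. C9-C2, drawn double, drops to a single bond. And C6-N5? It is drawn triple on the left and double on the right. In the drawn product, C6 keeps the trifluoromethyl group, N7 the methyl group and C2 the oxygen.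

Some questions stay open, and you can take them in turn as we walk the path from the reactant end to the product end. For the numbers to come, here the level is B3LYP-D3(BJ)/def2-SVP in the gas phase, energies are told in electronic energy and a barrier is measured from the complex of the two partners, save where something else is named. And the bond orders are of Wiberg's kind, in the IAO basis and the charges are IAO charges.

Where does the transition state lie? The transition state comes at 17% of the stretch of the path in which the bonds change. Look at C6-C9 and N7-C2 at that point. At 17% of the stretch of the path in which the bonds change, the electronic energy at B3LYP-D3(BJ)/def2-SVP in the gas phase is 4.9 kcal/mol above the complex of the two partners, with C6-C9 at 2.31 Å (bond order 0.23), N7-C2 at 2.78 Å (0.10).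

How high is the transition state? It carries a barrier that comes to 4.9 kcal/mol above the complex of the two partners, in electronic energy at B3LYP-D3(BJ)/def2-SVP in the gas phase. Beside it stands a barrier that comes to 8.8 kcal/mol above the complex of the two partners, in electronic energy at ωB97M-V/def2-TZVP//B3LYP-D3(BJ)/def2-SVP in the gas phase.

How far have the two forming bonds come at the transition state? The two forming bonds have made 16% of their change in bond order at the transition state, on average: by that measure (under 40% early, over 60% late) it is early; where it lies on the way, in per cent of the stretch, is another measure.

Do C6-C9 and N7-C2 change together or one after the other? Along the path N7-C2 lags behind C6-C9. Take each bond on its own. C6-C9 reaches half of its change at 30% of the stretch of the path in which the bonds change, and N7-C2 reaches half of its change at 66% of that stretch. Along the path the bonds change in one stage.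

Where do C6-C9 and N7-C2 stand further along? At 75% of the stretch of the path in which the bonds change, the electronic energy at B3LYP-D3(BJ)/def2-SVP in the gas phase is 29.4 kcal/mol below the complex of the two partners, with C6-C9 at 1.52 Å (bond order 0.96), N7-C2 at 2.04 Å (0.57). The point at 75% of that stretch is not the path's end: its energy stands 38.1 kcal/mol above the minimum at the product end of the path. The step has a reaction energy of -67.5 kcal/mol between the minima at the two ends of the path, in electronic energy at B3LYP-D3(BJ)/def2-SVP in the gas phase.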